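`C[CH:9]=[O:6].CC(C)[C:4](=[CH2:7])[NH2:5]`

Student: What happens in this step, and how high does its barrier come out at each level used?

Tutor: Begin with the ring in which the bonds change. At the saddle point the reacting atoms form a ring of six: C9, O6, H5, N5, C4 and C7. You can trace it from the two molecules, `C[CH:9]=[O:6]` and `CC(C)[C:4](=[CH2:7])[NH2:5]`. C9 is the carbonyl carbon of the aldehyde and O6 is its oxygen. In the other molecule C7 is the methylene end of the double bond, C4 carries the isopropyl group and the amino nitrogen N5, and H5 sits on N5.

Going round the ring, C9-C7 forms and O6-H5 forms, while N5-H5 breaks. C7-C4 drops to a single bond, C4-N5 rises to a double bond, and C9-O6 drops to a single bond. What leaves the ring is one molecule, `[H]/[N:5]=[C:4](/C(C)C)[CH2:7][CH:9](C)[OH:6]`, with a hydroxyl group on C9 and an imine at C4.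

Now the energies need a convention: barriers are counted from the separated molecules; unless something else is named they are given in electronic energy, in the gas phase, at B3LYP-D3(BJ)/def2-SVP. That level is also the one at which the saddle point and the minima on both sides were optimised; every other level is a single point on those structures.

How high is the barrier at the geometry's own level? The calculation finds a barrier in electronic energy above the separated molecules at B3LYP-D3(BJ)/def2-SVP in the gas phase that comes to 17.9 kcal/mol.

What does the related level without the added term give? Here the result is a barrier in electronic energy above the separated molecules at B3LYP/def2-SVP//B3LYP-D3(BJ)/def2-SVP in the gas phase that comes to 24.3 kcal/mol. As for the difference, set against B3LYP-D3(BJ)/def2-SVP, B3LYP/def2-SVP//B3LYP-D3(BJ)/def2-SVP raises the barrier, counted from the separated molecules, by 6.5 kcal/mol, both in electronic energy in the gas phase.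

And the remaining level? It yields a barrier in electronic energy above the separated molecules at M06-2X/def2-TZVP//B3LYP-D3(BJ)/def2-SVP in the gas phase that comes to 21.7 kcal/mol. For this last pair, set against B3LYP-D3(BJ)/def2-SVP, M06-2X/def2-TZVP//B3LYP-D3(BJ)/def2-SVP raises the barrier, counted from the separated molecules, by 3.8 kcal/mol, both in electronic energy in the gas phase.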